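Before trusting any story about this reaction, look at what stands at the reactant end, where every bond is still as drawn. One partner is acetic acid, `C[C:3](=O)[OH:8]`. Its carbonyl carbon C3 carries a methyl group, the carbonyl oxygen and the hydroxyl oxygen O8. The other partner is acetamidine, `[H]/[N:6]=[C:4](/C)N`. Its carbon C4 carries a methyl group, an amino group and a double bond to the imine nitrogen N6. The product is `C[C:3](=O)[NH:6][C:4](C)(N)[OH:8]`. In it N6 sits between C3 and C4, and O8, still bearing its hydrogen, is attached to C4.

Comparing the two ends gives the list of changes. C3-N6 forms. O8-C4 forms. C3-O8 breaks. C4-N6 drops to a single bond. The four atoms C3, N6, C4 and O8 therefore make up a ring of four atoms in which the hydroxyl group passes from one carbon to the other.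

The drawings say nothing beyond that, so a sceptic has questions. Does the path run through an intermediate or in a single pass? Where on the path does the transition state lie? Do the two new bonds change together or one after the other? How high is the climb, and does the height depend on the level chosen?

Two conventions have to be fixed ahead of any figure. For the bonds, bond orders are Wiberg bond orders in the IAO basis. For the energies, what follows is electronic energy at B3LYP-D3(BJ)/def2-SVP in the gas phase wherever nothing else is named, with each barrier counted from the complex of the two partners.

The number of passes is the thing to know at the outset, and the calculation gives a plain reply: the path runs in one stage.

Then the top of the profile. What matters there is how close N6 has come to C3, how close O8 has come to C4, and what remains of the link that held O8 to C3. The calculation places this point as follows: 43% into the stretch of the path in which the bonds change, the electronic energy at B3LYP-D3(BJ)/def2-SVP in the gas phase stands at 43.6 kcal/mol above the complex of the two partners; C3-N6 is 1.55 Å long (bond order 0.79), O8-C4 is 2.09 Å long (0.24), C3-O8 is 1.83 Å long (0.45).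

A single point does not give a sequence, so the question about the two new bonds has to be put to the whole path. As for the sequence, along the path C3-N6 changes before O8-C4.

What is left to check is the product side of the profile. The things to look at are the same three distances, and the energy that goes with them. On that side, 76% into the stretch of the path in which the bonds change, the electronic energy at B3LYP-D3(BJ)/def2-SVP in the gas phase stands at 13.1 kcal/mol above the complex of the two partners; C3-N6 is 1.42 Å long (bond order 1.06), O8-C4 is 1.47 Å long (0.88), C3-O8 is 2.36 Å long (0.02).

Now the height itself. For the climb the calculation gives a barrier of 43.6 kcal/mol in electronic energy above the complex of the two partners at B3LYP-D3(BJ)/def2-SVP in the gas phase. A sceptic asks what a second functional with another basis makes of the same geometries, and there the calculation gives a barrier of 44.5 kcal/mol in electronic energy above the complex of the two partners at ωB97M-V/def2-TZVP//B3LYP-D3(BJ)/def2-SVP in the gas phase.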